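Student: Which bonds change when this five-membered sulfur ring comes apart, and how high is its barrier?

Tutor: Let us start with the groups at the reacting atoms in the reaction as drawn, `C[C@H:1]1[CH:3]=[C:7](CC#N)[CH2:6][S:4]1(=O)=O>>C/[CH:1]=[CH:3]\[C:7](CC#N)=[CH2:6].O=[S:4]=O`. C1 is a ring carbon that bears a methyl group and one hydrogen, and it is a stereocentre. One of its ring neighbours is S4, which carries two doubly bonded oxygens. The other is C3, which bears one hydrogen. C3 is joined by the ring's double bond to C7, and C7 carries the cyanomethyl group. C6 is a methylene carbon that links C7 to S4. The five ring atoms are therefore C1, C3, C7, C6 and S4, and the sulfur stands between a carbon with a methyl group and a carbon with none.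

As drawn, from left to right, this step is a cheletropic loss of sulfur dioxide from a 3-sulfolene to a diene.

Now read the two sides against each other. Two bonds break, C1-S4 and C6-S4, and these are the only bonds that hold S4 to the carbon frame. S4 ends up in a separate molecule, bonded to its two oxygens and to nothing else. Across the four carbons the bonding shifts: C1-C3 rises to a double bond, C7-C6 rises to a double bond, and C3-C7 drops to a single bond. The new chain is open, with C1 bearing its methyl group and one hydrogen on a double bond drawn cis, and with C6 as a methylene end. The methyl and cyanomethyl groups take no part in the bond changes as drawn.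

Geometries from B3LYP-D3(BJ)/def2-SVP; on them electronic energies in the gas phase, barriers from the reactant at its lowest located minimum.

The barrier of this step: 23.9 kcal/mol at B3LYP/def2-SVP; 23.6 kcal/mol at B3LYP-D3(BJ)/def2-SVP; the move, -0.3 kcal/mol.

For that change the class's median is 0.0 kcal/mol over 477 steps computed alike; eight of ten lie between -1.0 kcal/mol and +1.1 kcal/mol; this step lies inside that span.

Between B3LYP/def2-SVP and B3LYP-D3(BJ)/def2-SVP the class's median move is small, 0.0 kcal/mol: on a next step of this class computed alike it is the allowance that counts: 1.1 kcal/mol around the barrier at B3LYP/def2-SVP with the median added, as in eight of ten or more of these steps.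

On this step itself 23.9 kcal/mol with the median added gives 23.9 kcal/mol, 0.3 kcal/mol from the 23.6 kcal/mol at B3LYP-D3(BJ)/def2-SVP: within that allowance. This step's barrier is better taken from ωB97M-V/def2-TZVP, which on the same geometries gives 38.4 kcal/mol.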